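Five atoms make up the ring at the saddle point in which the bonds of this step change, and the labels on the reaction as drawn name them: `CC(=O)[C:1]#[N+:7][O-:6].CN(C)C(=O)[C:4]#[CH:2]>>CC(=O)[c:1]1[n:7][o:6][cH:2][c:4]1C(=O)N(C)C`. Taken round, they are C1, N7, O6, C2 and C4.

The step drawn here, read from left to right, is a 1,3-dipolar cycloaddition of a nitrile oxide to an alkyne.

What is the first molecule? It is `CC(=O)[C:1]#[N+:7][O-:6]`, the nitrile oxide. An acetyl group is bonded through its carbonyl carbon to C1, C1 is joined to N7 by a triple bond, and N7 is joined to O6 by a single bond. N7 carries a formal positive charge and O6 a formal negative charge, and the molecule as a whole is neutral.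

What is the second molecule? It is `[CH:2]#[C:4]C(=O)N(C)C`, the alkyne. Its triple bond is C4-C2. C2 stands at the end of the chain and bears one hydrogen. C4 bears the dimethylamide group through that group's carbonyl carbon, and the amide nitrogen carries two methyl groups.

Which atoms of the two molecules become bonded? C1 meets C4, and O6 meets C2. Two bonds form, C1-C4 and O6-C2, and no atom leaves either molecule.

What happens to the bonds already there? In a drawing of the product with localised bonds, C1-N7 drops to a double bond and C4-C2 drops to a double bond. N7-O6 is drawn single on both sides.

What is new in the product, `CC(=O)[c:1]1[n:7][o:6][cH:2][c:4]1C(=O)N(C)C`? Its new ring has five members: three carbons, one nitrogen and one oxygen. In it C1 bears the acetyl group, C4 the dimethylamide group and C2 its hydrogen, and N7 and O6 carry no formal charge.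

Both barriers count from the separated molecules, at B3LYP-D3(BJ)/def2-SVP, with geometries and harmonic frequencies of that level, as ideal gases at 298.15 K and 1 atm each; in this class two molecules meet at the saddle point. A Gibbs free energy of activation adds to the electronic barrier the changes in zero-point energy, thermal enthalpy and, times minus the temperature, entropy. In electronic energy 5.3 kcal/mol, in free energy 18.6 kcal/mol: this reaction's correction comes to +13.3 kcal/mol. Two molecules become one unit at the saddle point, so free motion turns into vibration: the entropy term alone comes to +13.1 kcal/mol. Over 118 counted reactions of the class: a median of +13.4 kcal/mol, +11.8 kcal/mol to +15.2 kcal/mol for four in five; here it lies inside that range. Among these reactions a correction of +13.4 kcal/mol brought the electronic barrier to the one in free energy, within a margin of 1.8 kcal/mol, in at least four cases in five. This reaction's own sum, 18.7 kcal/mol, misses the computed 18.6 kcal/mol by 0.1 kcal/mol: inside the margin.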